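Start with what is attached to what. In `CCOC(=O)[C:8]#[N+:4][O-:5]` the ester group sits on C8, and N4 carries O5. In `FC(F)(F)[C:2]#[CH:9]` the trifluoromethyl group sits on C2, and C9 carries a hydrogen. The step as drawn is `CCOC(=O)[C:8]#[N+:4][O-:5].FC(F)(F)[C:2]#[CH:9]>>CCOC(=O)[c:8]1[n:4][o:5][c:2](C(F)(F)F)[cH:9]1`.

The step drawn here, read from left to right, is a 1,3-dipolar cycloaddition of a nitrile oxide to an alkyne.

Two bonds form, C8-C9 and O5-C2, and the product holds a ring of five atoms: C8, N4, O5, C2 and C9.

What can be said before any calculation? The forecaster reasoned that two pi bonds would be traded for two new single bonds. It thought the new ring would add stabilization, and it concluded that the step should be strongly exothermic. The forecaster reasoned that the ester group would make the dipole more electrophilic. It thought the trifluoromethyl group would make the alkyne electron-poor as well. Two such partners should match imperfectly, and the forecaster judged that these groups would raise the barrier slightly.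

But what exactly is meant by the barrier, and counted from where? Energies are given in electronic energy at ωB97M-V/def2-TZVP//B3LYP-D3(BJ)/def2-SVP in the gas phase and a barrier is counted from the separated molecules, unless something else is named. The calculation finds an 11.1 kcal/mol barrier at ωB97M-V/def2-TZVP//B3LYP-D3(BJ)/def2-SVP in the gas phase, in electronic energy, above the separated molecules. The blind forecast of 12.5 kcal/mol for the barrier in electronic energy above the separated molecules at ωB97M-V/def2-TZVP//B3LYP-D3(BJ)/def2-SVP in the gas phase came out 1.4 kcal/mol too high, which counts as a hit.

What does zero-point energy do to that height? The climb comes out as an 11.5 kcal/mol barrier at ωB97M-V/def2-TZVP//B3LYP-D3(BJ)/def2-SVP in the gas phase, in electronic energy with zero-point energy, above the separated molecules. Going from electronic energy to electronic energy with zero-point energy at B3LYP-D3(BJ)/def2-SVP in the gas phase moves the barrier, counted from the separated molecules, by 0.4 kcal/mol: the two values count as about the same.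

And enthalpy? This kind of energy brings an 11.2 kcal/mol barrier at ωB97M-V/def2-TZVP//B3LYP-D3(BJ)/def2-SVP in the gas phase, in enthalpy, above the separated molecules. Going from electronic energy to enthalpy at B3LYP-D3(BJ)/def2-SVP in the gas phase moves the barrier, counted from the separated molecules, by 0.1 kcal/mol: the two values count as about the same.

How does free energy compare? Harmonic modes yield a 23.1 kcal/mol barrier at ωB97M-V/def2-TZVP//B3LYP-D3(BJ)/def2-SVP in the gas phase, in free energy (harmonic, 1 atm), above the separated molecules. Going from electronic energy to free energy (harmonic, 1 atm) at B3LYP-D3(BJ)/def2-SVP in the gas phase raises the barrier, counted from the separated molecules, by 12.0 kcal/mol. What of the low modes? Their treatment yields a 24.2 kcal/mol barrier at ωB97M-V/def2-TZVP//B3LYP-D3(BJ)/def2-SVP in the gas phase, in free energy (low modes after Grimme, 1 atm), above the separated molecules.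

One question remains: at which reference are the molecules counted? The standard state of a free energy for dissolved molecules is the reference concentration at which each of them is counted. Harmonic modes now bring a 21.2 kcal/mol barrier at ωB97M-V/def2-TZVP//B3LYP-D3(BJ)/def2-SVP in the gas phase, in free energy (harmonic, 1 M), above the separated molecules. The low-mode treatment brings a 22.3 kcal/mol barrier at ωB97M-V/def2-TZVP//B3LYP-D3(BJ)/def2-SVP in the gas phase, in free energy (low modes after Grimme, 1 M), above the separated molecules. Going from electronic energy to free energy (low modes after Grimme, 1 M) at B3LYP-D3(BJ)/def2-SVP in the gas phase raises the barrier, counted from the separated molecules, by 11.2 kcal/mol.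

Where does the step lead, once the saddle point is passed? The two sides show a -89.5 kcal/mol reaction energy at ωB97M-V/def2-TZVP//B3LYP-D3(BJ)/def2-SVP in the gas phase, in electronic energy, between the separate, relaxed molecules of the two sides. The path ends on a -85.7 kcal/mol reaction energy at ωB97M-V/def2-TZVP//B3LYP-D3(BJ)/def2-SVP in the gas phase, in electronic energy, between the minima at the two ends of the path. The same minima show a -79.5 kcal/mol reaction energy at B3LYP-D3(BJ)/def2-SVP in the gas phase, in electronic energy, between the minima at the two ends of the path. The blind forecast of -70.0 kcal/mol for the reaction energy in electronic energy between the separate, relaxed molecules of the two sides at ωB97M-V/def2-TZVP//B3LYP-D3(BJ)/def2-SVP in the gas phase came out 19.5 kcal/mol too high.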